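`CC[C@:1]1(C2OCCO2)[CH2:3][C:5](=O)[O:9]1`

The reacting carbon C1 carries an ethyl group and a dioxolane ring, attached through the acetal carbon between the two dioxolane oxygens, and its neighbour C3 is a plain methylene, as this step shows: `CC[C@:1]1(C2OCCO2)[CH2:3][C:5](=O)[O:9]1>>CC[C:1](C1OCCO1)=[O:9].O=[C:5]=[CH2:3]`. The step drawn here, read from left to right, is a [2+2] cycloreversion of a beta-lactone to a ketene and a carbonyl compound.

The starting material `CC[C@:1]1(C2OCCO2)[CH2:3][C:5](=O)[O:9]1` holds a four-membered lactone ring of three carbons and one oxygen. A synthetic chemist reads it by going round that ring. C1 has no hydrogen on it: it is bonded to the ring oxygen O9 and the ring methylene C3, and its other two bonds go to the ethyl group and the acetal carbon. That makes C1 a stereocentre, drawn with one defined configuration. C3 has two hydrogens and links C1 to C5. C5 is the lactone carbonyl carbon, bonded to C3 and O9 and carrying the carbonyl oxygen outside the ring. O9 is the ester oxygen between C5 and C1.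

Two bonds of the ring break, C1-C3 and O9-C5. They lie on opposite sides of the ring and share no atom, so one molecule becomes two. The two remaining ring bonds each gain a second bond. C1-O9 rises to a double bond and gives the ketone `CC[C:1](=[O:9])C1OCCO1`, where C1 bears the ethyl group and the dioxolane ring and is no longer a stereocentre. C3-C5 rises to a double bond and gives ketene, `[CH2:3]=[C:5]=O`, with C5 keeping its carbonyl oxygen and C3 its two hydrogens. The ethyl group and the dioxolane ring keep all their own bonds.

Electronic energies in the gas phase, barriers from the reactant at its lowest located minimum; both levels on geometries from B3LYP-D3(BJ)/def2-SVP. This step's barrier reads 54.7 kcal/mol at B3LYP-D3(BJ)/def2-SVP and 58.7 kcal/mol at ωB97M-V/def2-TZVP, a move by +4.0 kcal/mol. Of its class 161 steps are computed alike: for them that move has a median of +5.4 kcal/mol, and eight of ten lie between +3.5 kcal/mol and +7.9 kcal/mol: this step lies inside that span. Add the class's median to a barrier at B3LYP-D3(BJ)/def2-SVP: in eight of ten or more of these steps the sum lay within 2.5 kcal/mol of the barrier at ωB97M-V/def2-TZVP; on a next step of the class allow for as much. On this step itself 54.7 kcal/mol with the median added gives 60.1 kcal/mol, 1.4 kcal/mol from the 58.7 kcal/mol at ωB97M-V/def2-TZVP: within that allowance.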